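Which groups sit on the reacting atoms of `Fc1cccc([C:1](=[CH2:4])/[CH:7]=[CH:6]\[CH:9]=[CH:10]/[CH3:11])c1>>Fc1cccc(/[C:1]([CH3:4])=[CH:7]/[CH:6]=[CH:9]\[CH:10]=[CH2:11])c1`? In the reactant, C11 is a methyl carbon, and H11 is one of its three hydrogens. C4 is a terminal methylene carbon, double-bonded to C1. C1 also carries a phenyl ring with a fluorine meta to the point of attachment.

The step drawn here, read from left to right, is a [1,7]-sigmatropic hydrogen shift.

What is the molecule that carries these atoms? The reactant `[CH2:4]=[C:1](/[CH:7]=[CH:6]\[CH:9]=[CH:10]/[CH3:11])c1cccc(F)c1` is an open-chain triene. Its seven-carbon chain runs from C4 through C1, C7, C6, C9 and C10 to C11. Double bonds stand at C1-C4, C6-C7 and C9-C10, and single bonds at C7-C1, C9-C6 and C11-C10. Both inner double bonds, C6-C7 and C9-C10, are drawn cis. C7, C6, C9 and C10 each bear one hydrogen and no other substituent.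

Which bonds change along that chain? H11-C4 forms and H11-C11 breaks. Three carbon-carbon bonds each rise to a double bond: C11-C10, C9-C6 and C7-C1. Three each drop to a single bond: C10-C9, C6-C7 and C1-C4.

What is new in the product `[CH2:11]=[CH:10]/[CH:9]=[CH:6]\[CH:7]=[C:1](/[CH3:4])c1cccc(F)c1`? C4 is now a methyl carbon, with the former H11 among its hydrogens, and C1 bears that methyl group, the fluorophenyl ring and a double bond to C7. C11 is now a terminal methylene carbon. The new C9-C6 double bond is drawn cis, and across the new C7-C1 double bond the fluorophenyl ring is drawn trans to C6.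

Electronic energies in the gas phase, barriers from the reactant at its lowest located minimum; both levels on geometries from B3LYP-D3(BJ)/def2-SVP.

+2.1 kcal/mol: by so much this step's barrier moves from B3LYP-D3(BJ)/def2-SVP, 19.8 kcal/mol, to B3LYP-D3(BJ)/def2-TZVP, 21.9 kcal/mol.

Its class, 210 steps computed alike, has a median of +2.2 kcal/mol for that change, with eight of ten from +1.7 kcal/mol to +2.8 kcal/mol: this step lies inside that span.

In eight of ten or more of these steps the class's median, added to the barrier at B3LYP-D3(BJ)/def2-SVP, gave the barrier at B3LYP-D3(BJ)/def2-TZVP to within 0.6 kcal/mol: on a next step of the class computed alike allow for that much.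

On this step itself 19.8 kcal/mol with the median added gives 22.0 kcal/mol, 0.1 kcal/mol from the 21.9 kcal/mol at B3LYP-D3(BJ)/def2-TZVP: within that allowance; taken as it is, the barrier at B3LYP-D3(BJ)/def2-SVP misses that at B3LYP-D3(BJ)/def2-TZVP by 2.1 kcal/mol; this step is itself among the 210 steps counted.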